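In `C[S:7]Cc1cc(F)cc(F)c1` the sulfur S7 carries a methyl group and a benzyl group whose ring holds two fluorine atoms. In `CC(=O)[CH2:2][Br:9]` the methylene carbon C2 stands between a carbonyl carbon and the bromine Br9. The two molecules meet in one step: `C[S:7]Cc1cc(F)cc(F)c1.CC(=O)[CH2:2][Br:9]>>CC(=O)[CH2:2][S@+:7](C)Cc1cc(F)cc(F)c1.[Br-:9]`. The step drawn here, read from left to right, is a bimolecular alkylation of a sulfide by an alkyl halide to a sulfonium salt. The bond S7-C2 forms and the bond C2-Br9 breaks, so S7 ends with a formal positive charge and Br9 leaves as a bromide anion.

From the structures alone, what height of barrier and what energy of reaction would one estimate? The forecaster reasoned that the two fluorines should slightly weaken S7 as a nucleophile; it thought the soft sulfur lone pairs would keep the attack easy. The carbonyl group next to C2 should strongly activate that carbon, and bromide should be a good leaving group. The forecaster concluded that the softness of sulfur and this activation should put the barrier below that of amines attacking unactivated halides. The forecaster assumed that a polar medium would stabilise the ions well. It reasoned that a bare bromide would still carry a cost that a continuum might miss. The forecaster judged that the good leaving group and the sulfonium stabilisation should outweigh that cost and leave the products below the reactants.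

Unless something else is named, an energy here is an electronic energy at ωB97M-V/def2-TZVP on geometries from B3LYP-D3(BJ)/ma-def2-SVP (with p functions on hydrogen) in a conductor-like polarizable continuum model of acetonitrile, and a barrier is counted from the separated molecules; the geometries were optimised in that medium too. How high is the saddle point? The calculation arrives at a barrier in electronic energy above the separated molecules at ωB97M-V/def2-TZVP//B3LYP-D3(BJ)/ma-def2-SVP (with p functions on hydrogen) in a conductor-like polarizable continuum model of acetonitrile that comes to 15.6 kcal/mol. As for the height of that saddle point, the blind forecast of 14.0 kcal/mol for the barrier in electronic energy above the separated molecules at ωB97M-V/def2-TZVP//B3LYP-D3(BJ)/ma-def2-SVP (with p functions on hydrogen) in a conductor-like polarizable continuum model of acetonitrile lies 1.6 kcal/mol under the calculated value and counts as a hit.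

What do the vibrations do to this figure? With zero-point energy included, the saddle point stands at a barrier in electronic energy with zero-point energy above the separated molecules at ωB97M-V/def2-TZVP//B3LYP-D3(BJ)/ma-def2-SVP (with p functions on hydrogen) in a conductor-like polarizable continuum model of acetonitrile that comes to 16.2 kcal/mol. Going from electronic energy to electronic energy with zero-point energy at B3LYP-D3(BJ)/ma-def2-SVP (with p functions on hydrogen) in a conductor-like polarizable continuum model of acetonitrile moves the barrier, counted from the separated molecules, by 0.6 kcal/mol, which counts as about the same. The next kind of energy is enthalpy, and here the computed value is a barrier in enthalpy above the separated molecules at ωB97M-V/def2-TZVP//B3LYP-D3(BJ)/ma-def2-SVP (with p functions on hydrogen) in a conductor-like polarizable continuum model of acetonitrile that comes to 16.4 kcal/mol. Going from electronic energy to enthalpy at B3LYP-D3(BJ)/ma-def2-SVP (with p functions on hydrogen) in a conductor-like polarizable continuum model of acetonitrile moves the barrier, counted from the separated molecules, by 0.8 kcal/mol, which counts as about the same.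

Free energy comes next, at first with every vibration treated as harmonic. This treatment yields a barrier in free energy (harmonic, 1 atm) above the separated molecules at ωB97M-V/def2-TZVP//B3LYP-D3(BJ)/ma-def2-SVP (with p functions on hydrogen) in a conductor-like polarizable continuum model of acetonitrile that comes to 28.2 kcal/mol. Going from electronic energy to free energy (harmonic, 1 atm) at B3LYP-D3(BJ)/ma-def2-SVP (with p functions on hydrogen) in a conductor-like polarizable continuum model of acetonitrile raises the barrier, counted from the separated molecules, by 12.6 kcal/mol. The treatment of low modes after Grimme gives each vibration an entropy between that of a harmonic oscillator and that of a free rotor, closer to the rotor the softer the vibration, while zero-point energy and enthalpy stay harmonic. With this treatment the calculation has a barrier in free energy (low modes after Grimme, 1 atm) above the separated molecules at ωB97M-V/def2-TZVP//B3LYP-D3(BJ)/ma-def2-SVP (with p functions on hydrogen) in a conductor-like polarizable continuum model of acetonitrile that comes to 29.6 kcal/mol. Going from electronic energy to free energy (low modes after Grimme, 1 atm) at B3LYP-D3(BJ)/ma-def2-SVP (with p functions on hydrogen) in a conductor-like polarizable continuum model of acetonitrile raises the barrier, counted from the separated molecules, by 14.0 kcal/mol.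

The standard state is the remaining choice. Its change gives, for harmonic vibrations, a barrier in free energy (harmonic, 1 M) above the separated molecules at ωB97M-V/def2-TZVP//B3LYP-D3(BJ)/ma-def2-SVP (with p functions on hydrogen) in a conductor-like polarizable continuum model of acetonitrile that comes to 26.3 kcal/mol. Going from electronic energy to free energy (harmonic, 1 M) at B3LYP-D3(BJ)/ma-def2-SVP (with p functions on hydrogen) in a conductor-like polarizable continuum model of acetonitrile raises the barrier, counted from the separated molecules, by 10.7 kcal/mol. For the low modes after Grimme the same change gives a barrier in free energy (low modes after Grimme, 1 M) above the separated molecules at ωB97M-V/def2-TZVP//B3LYP-D3(BJ)/ma-def2-SVP (with p functions on hydrogen) in a conductor-like polarizable continuum model of acetonitrile that comes to 27.7 kcal/mol. Going from electronic energy to free energy (low modes after Grimme, 1 M) at B3LYP-D3(BJ)/ma-def2-SVP (with p functions on hydrogen) in a conductor-like polarizable continuum model of acetonitrile raises the barrier, counted from the separated molecules, by 12.1 kcal/mol.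

Where does the step lead? The path ends with a reaction energy of -6.6 kcal/mol in electronic energy between the minima at the two ends of the path at ωB97M-V/def2-TZVP//B3LYP-D3(BJ)/ma-def2-SVP (with p functions on hydrogen) in a conductor-like polarizable continuum model of acetonitrile. The same minima also have a reaction energy of -6.8 kcal/mol in electronic energy between the minima at the two ends of the path at B3LYP-D3(BJ)/ma-def2-SVP (with p functions on hydrogen) in a conductor-like polarizable continuum model of acetonitrile. The calculation also has a reaction energy of -5.0 kcal/mol in electronic energy between the separate, relaxed molecules of the two sides at ωB97M-V/def2-TZVP//B3LYP-D3(BJ)/ma-def2-SVP (with p functions on hydrogen) in a conductor-like polarizable continuum model of acetonitrile. The blind forecast of -3.0 kcal/mol for the reaction energy in electronic energy between the separate, relaxed molecules of the two sides at ωB97M-V/def2-TZVP//B3LYP-D3(BJ)/ma-def2-SVP (with p functions on hydrogen) in a conductor-like polarizable continuum model of acetonitrile lies 2.0 kcal/mol over the calculated value and counts as a hit.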